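Here are the bonds you have to make and break, with the drawing they come from: `c1cc([C:2](=[O:3])/[CH:5]=[CH:6]\[O:8][SiH3:1])ccn1>>c1cc(/[C:2]([O:3][SiH3:1])=[CH:5]/[CH:6]=[O:8])ccn1`. O3-Si1 forms and O8-Si1 breaks. What else must change along the chain? Read it off the two sides: C2-C5 rises to a double bond, C6-O8 rises to a double bond, O3-C2 drops to a single bond, and C5-C6 drops to a single bond. The ring on C2 is drawn alike on both sides. As drawn, from left to right, this step is a 1,5-shift of a silyl group between the two oxygens of a silyl enol ether of a 1,3-dicarbonyl compound.

The saddle point and the minima on both sides were optimised at B3LYP-D3(BJ)/def2-SVP, and every other level you meet today is a single point on those structures. What is open? How high is the barrier at each level, and how far does that number differ from level to level? And where does the product lie against the reactant?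

The level is B3LYP-D3(BJ)/def2-SVP in the gas phase and the energies are given in electronic energy, unless something else is named; a barrier is counted from the reactant at its lowest located minimum. For this step the calculation finds a barrier above the reactant at its lowest located minimum, in electronic energy at B3LYP-D3(BJ)/def2-SVP in the gas phase that comes to 5.8 kcal/mol. For the two ends of the path you get a reaction energy of 0.7 kcal/mol between the reactant and the product, each at its lowest located minimum, in electronic energy at B3LYP-D3(BJ)/def2-SVP in the gas phase. Keep this pair in mind, because each shift below is measured from that barrier.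

Start with the levels that share this basis set. What does B3LYP/def2-SVP make of the same saddle point? On the same geometries you get a barrier above the reactant at its lowest located minimum, in electronic energy at B3LYP/def2-SVP//B3LYP-D3(BJ)/def2-SVP in the gas phase that comes to 6.2 kcal/mol. Its value for the two ends is a reaction energy of 1.4 kcal/mol between the reactant and the product, each at its lowest located minimum, in electronic energy at B3LYP/def2-SVP//B3LYP-D3(BJ)/def2-SVP in the gas phase. Set against B3LYP-D3(BJ)/def2-SVP, B3LYP/def2-SVP//B3LYP-D3(BJ)/def2-SVP moves the barrier, counted from the reactant at its lowest located minimum, by 0.4 kcal/mol, which counts as about the same, both in electronic energy in the gas phase.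

Next, take PBE0-D3(BJ)/def2-SVP. Here you read a barrier above the reactant at its lowest located minimum, in electronic energy at PBE0-D3(BJ)/def2-SVP//B3LYP-D3(BJ)/def2-SVP in the gas phase that comes to 4.5 kcal/mol. The ends of the path come with a reaction energy of 0.7 kcal/mol between the reactant and the product, each at its lowest located minimum, in electronic energy at PBE0-D3(BJ)/def2-SVP//B3LYP-D3(BJ)/def2-SVP in the gas phase. Set against B3LYP-D3(BJ)/def2-SVP, PBE0-D3(BJ)/def2-SVP//B3LYP-D3(BJ)/def2-SVP lowers the barrier, counted from the reactant at its lowest located minimum, by 1.3 kcal/mol, both in electronic energy in the gas phase.

And ωB97X-D/def2-SVP? On those geometries you find a barrier above the reactant at its lowest located minimum, in electronic energy at ωB97X-D/def2-SVP//B3LYP-D3(BJ)/def2-SVP in the gas phase that comes to 6.4 kcal/mol. Beside it stands a reaction energy of 1.2 kcal/mol between the reactant and the product, each at its lowest located minimum, in electronic energy at ωB97X-D/def2-SVP//B3LYP-D3(BJ)/def2-SVP in the gas phase. Set against B3LYP-D3(BJ)/def2-SVP, ωB97X-D/def2-SVP//B3LYP-D3(BJ)/def2-SVP moves the barrier, counted from the reactant at its lowest located minimum, by 0.6 kcal/mol, which counts as about the same, both in electronic energy in the gas phase.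

Two levels remain, with one functional and two basis sets: M06-2X/6-31G(d), then M06-2X/def2-TZVP. Take the first of them. The computed result is a barrier above the reactant at its lowest located minimum, in electronic energy at M06-2X/6-31G(d)//B3LYP-D3(BJ)/def2-SVP in the gas phase that comes to 5.7 kcal/mol. For the ends you have a reaction energy of 0.7 kcal/mol between the reactant and the product, each at its lowest located minimum, in electronic energy at M06-2X/6-31G(d)//B3LYP-D3(BJ)/def2-SVP in the gas phase. Set against B3LYP-D3(BJ)/def2-SVP, M06-2X/6-31G(d)//B3LYP-D3(BJ)/def2-SVP moves the barrier, counted from the reactant at its lowest located minimum, by 0.1 kcal/mol, which counts as about the same, both in electronic energy in the gas phase.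

Now swap in the second basis set on the same structures. What do you find? The calculation arrives at a barrier above the reactant at its lowest located minimum, in electronic energy at M06-2X/def2-TZVP//B3LYP-D3(BJ)/def2-SVP in the gas phase that comes to 6.7 kcal/mol. The two ends carry a reaction energy of 0.8 kcal/mol between the reactant and the product, each at its lowest located minimum, in electronic energy at M06-2X/def2-TZVP//B3LYP-D3(BJ)/def2-SVP in the gas phase. Set against B3LYP-D3(BJ)/def2-SVP, M06-2X/def2-TZVP//B3LYP-D3(BJ)/def2-SVP moves the barrier, counted from the reactant at its lowest located minimum, by 0.9 kcal/mol, which counts as about the same, both in electronic energy in the gas phase.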